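`C[N+:7](C)([C@@H:3](CCC(F)F)[CH3:2])[O-:6]`

The bonds to make and break are H2-O6, H2-C2 and C3-N7 in `C[N+:7](C)([C@@H:3](CCC(F)F)[CH3:2])[O-:6]>>FC(F)CC[CH:3]=[CH2:2].C[N:7](C)[OH:6]`. As drawn, from left to right, this step is a Cope elimination. The starting molecule is an amine oxide. N7 carries a formal plus charge and four substituents: two methyl groups, C3, and O6, which carries a formal minus charge. C3 is a stereocentre bearing one hydrogen, the methyl carbon C2, and a chain of two methylene groups that ends in a difluoromethyl group. H2 is one of the three hydrogens on C2. In this step H2-O6 forms, while H2-C2 and C3-N7 break: H2 passes from C2 to O6, and N7 leaves C3. C2-C3 rises to a double bond. Two neutral molecules come out. One is the alkene `[CH2:2]=[CH:3]CCC(F)F`, with C2 as a methylene end and C3 holding one hydrogen and the fluorinated chain. The other is the hydroxylamine `C[N:7](C)[OH:6]`, with two methyl groups on N7 and a hydroxyl group at O6. No structure was relaxed in a solvent model: each such model acts on the gas-phase geometries as they are; every barrier here is an electronic energy at B3LYP-D3(BJ)/def2-SVP; every barrier is taken from the reactant at its lowest located minimum. The barrier of this step is 20.5 kcal/mol in the gas phase, 23.7 kcal/mol in a conductor-like polarizable continuum model of acetonitrile; that makes a shift of +3.2 kcal/mol. In the class as counted, 86 steps, the barrier shifts by a median of +4.5 kcal/mol, in eight of ten steps by +2.5 kcal/mol to +5.6 kcal/mol; this step is one of the counted; it lies within that span. For a further step that belongs to this class, the estimate of the barrier in the conductor-like model of acetonitrile is the value in the gas phase plus 4.5 kcal/mol; the margin that goes with the estimate is 2.0 kcal/mol, the span's greatest distance from the median; the margin takes up the spread of the shift: how near a continuum model comes to a real solvent is another matter. On the present step 20.5 kcal/mol plus 4.5 kcal/mol comes out at 25.0 kcal/mol; computed in the conductor-like model of acetonitrile, the barrier is 23.7 kcal/mol, so that 1.3 kcal/mol lies between the two, inside the margin; had nothing been added, 3.2 kcal/mol would lie between the two. With the geometries unchanged, a better level, ωB97M-V/def2-TZVP, gives this step a gas-phase barrier of 28.4 kcal/mol.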